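`C=CC[N+:4](=[CH2:8])[O-:3].C[C:2](C=O)=[CH2:7]`

The ring of atoms in which the bonds change runs through N4, C8, C7, C2 and O3 of the reaction `C=CC[N+:4](=[CH2:8])[O-:3].C[C:2](C=O)=[CH2:7]>>C=CC[N:4]1[CH2:8][CH2:7][C@:2](C)(C=O)[O:3]1`. As drawn, from left to right, this step is a 1,3-dipolar cycloaddition of a nitrone to an alkene. Two molecules stand on the left side. One of them, `C=CC[N+:4](=[CH2:8])[O-:3]`, is the nitrone: N4 bears a formal positive charge, O3 a formal negative charge, and a double bond joins N4 to the methylene carbon C8. An allyl group stands on N4. The other, `[CH2:7]=[C:2](C)C=O`, is the alkene, methacrolein, in which a double bond joins the methylene end C7 to C2. A methyl group and a formyl group stand on C2. One molecule stands on the right side, `C=CC[N:4]1[CH2:8][CH2:7][C@:2](C)(C=O)[O:3]1`, an isoxazolidine with a five-membered ring. Two bonds form in this step. C8-C7 is a new bond between the methylene carbons of the two partners, and O3-C2 is a new bond between the nitrone's oxygen and the alkene's substituted carbon. No pair of atoms bonded on the left is parted on the right. C8-N4 drops to a single bond, and C7-C2 drops to a single bond. The formal charges on N4 and O3 are gone from the drawn product, which is neutral at every atom. C2 is a stereocentre in the product, drawn with one defined configuration. Both reaction energies are differences between the separate, relaxed molecules of the two sides, product side less reactant side; everything here is at B3LYP-D3(BJ)/def2-SVP in the gas phase, the geometries and harmonic frequencies too; the class is one in which two molecules become one. This step's reaction energy: -29.4 kcal/mol in electronic energy, -25.5 kcal/mol with zero-point energy; the correction is +3.9 kcal/mol. Every vibration keeps some energy even at absolute zero, its zero-point energy; where two molecules join, part of their translation and rotation turns into new vibrations, which add to the product side's zero-point energy. Class aside, over 22,029 computed steps in which two molecules become one, none larger than 28 non-hydrogen atoms, the corrections centre on a median of +4.5 kcal/mol, with four in five between +3.4 kcal/mol and +5.6 kcal/mol; a step of an unknown class can go by this: add 4.5 kcal/mol to its electronic reaction energy, give or take 1.1 kcal/mol. That margin comes from the classes counted, most of them cycloadditions, and holds less often outside them. Counting this class alone, 494 steps give a median correction of +4.2 kcal/mol, four in five between +3.6 kcal/mol and +4.7 kcal/mol; this step's own correction lies inside that range. On a further step of the class the estimate of the reaction energy with zero-point energy is its electronic reaction energy plus 4.2 kcal/mol, give or take 0.6 kcal/mol (how far that range reaches from its median); neither margin says how accurate a reaction energy is at this level: each measures the spread of the correction. Here the rule by the count of molecules yields -24.9 kcal/mol and the calculation -25.5 kcal/mol: a gap of 0.6 kcal/mol, inside that rule's margin of 1.1 kcal/mol. By the class's median, -29.4 kcal/mol plus 4.2 kcal/mol, the estimate for this step is -25.2 kcal/mol: a gap of 0.3 kcal/mol to the computed -25.5 kcal/mol, inside the class's margin of 0.6 kcal/mol; of the two the class's rule lands nearer.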